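`[C@@H:5]([NH:1]C(=O)c1cc(ccc1O)Cl)([C:6](=[O:7])[NH:3][c:2]1ccc(C(F)(F)F)cc1Cl)C(C)C`

The part to watch is C6-N3, the link between a carbonyl carbon and the nitrogen carrying the aromatic ring. Here is the whole molecule: `[C@@H:5]([NH:1]C(=O)c1cc(ccc1O)Cl)([C:6](=[O:7])[NH:3][c:2]1ccc(C(F)(F)F)cc1Cl)C(C)C`. What happens here is a rotation around the bond from carbon to nitrogen in an N-aryl amide. Every bond stays in place, and start and end share one drawing.

Now the neighbours. On the carbon end of the axis sit O7 and C5. C5 is a stereocentre carrying an isopropyl group and N1, and N1 is the nitrogen of a second amide, acylated by a benzoyl ring with a hydroxyl group and a chlorine. On the nitrogen end sit H3 and C2. C2 belongs to a benzene ring with a chlorine ortho to N3 and a trifluoromethyl group para to it.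

OrbMol v2 (a neural network potential) produced the energies and coordinates. The drawing leaves plenty open, and these are my questions. Which group lies on the side of O7 at each end? How far do the torsions travel? Does the axis bond stretch at the top? Does N3 keep its geometry? Where does H3 go relative to N1? Does the aromatic ring stay put? What does the trip cost?

First the overall shape. The side of O7 is held by C2 in the starting form and by H3 in the final form. In the starting form the torsion angle O7-C6-N3-H3 is about -170°, at the top of the barrier 91°, in the final form about -5°. The dihedral angle O7-C6-N3-C2 passes from about -15° through -119° at the top of the barrier to about -160°.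

On to the bonds and the nitrogen. C6-N3 passes from 1.37 Å through 1.44 Å at the top of the barrier to 1.38 Å. The total of the bond angles around N3 moves from 357° through about 355° at the top of the barrier to 356°. In the starting form C6-O7 is 1.21 Å, at the top of the barrier 1.20 Å, in the final form 1.21 Å, and C6-C5 stays at 1.53 Å throughout.

Then the contact across the backbone. The distance H3···N1 passes from 2.2 Å in the starting form to 3.3 Å at the top of the barrier and to 3.9 Å in the final form. A turn about N3-C2 comes with the motion.

A note on the numbers before I write them down. The potential imitates ωB97M-V in def2-TZVPD. Now the energies along this path.

Gas-phase electronic energy is meant, measured from the first minimum. The climb to the top takes a barrier of 11.2 kcal/mol. The path was followed from a single starting conformer. The end lies 2.5 kcal/mol above the start, and the profile gives 8.7 kcal/mol for the reverse step. One thing to keep on the list for this path. Only one of the two ways over the top was followed.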